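`CCC(=O)[C:6](/[CH:9]=[N:1]/C)=[CH:8]/[O:4][SiH:2](C)C>>CCC(=O)/[C:6](=[CH:9]/[N:1](C)[SiH:2](C)C)[CH:8]=[O:4]`

`C/[N:1]=[CH:9]/[C:6](C)=[CH:8]\[O:4][SiH:2](C)C>>C[N:1](/[CH:9]=[C:6](/C)[CH:8]=[O:4])[SiH:2](C)C`

As drawn, from left to right, either reaction is a 1,5-shift of a silyl group from oxygen to nitrogen.

What stays the same in both: a chain of five atoms, N1, C9, C6, C8, O4, with the silyl group on O4 in the reactant. The silicon atom, Si2, carries one hydrogen and two methyl groups. N1 is an imine nitrogen with a methyl group of its own and a double bond to C9. C6 has a double bond to C8, and C8 holds O4, so each reactant is a silyl enol ether with the imine attached at C6. The bond changes are shared as well: N1-Si2 forms and O4-Si2 breaks. C8-O4 rises to a double bond, N1-C9 drops to a single bond, and C6-C8 drops to a single bond. Each product has its carbon-carbon double bond between C6 and C9, an aldehyde at C8, and N1 bearing the silyl group and its methyl group. The one group that differs sits on C6: the propanoyl member has a propanoyl group there, joined through its carbonyl carbon, and the methyl member has a methyl group. C6 is the middle atom of the chain, two bonds from N1 and two from O4. The silicon bonds that form and break do not touch it, but both its chain bonds switch between double and single. The group stays on C6 in the product.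

Both members' barriers are counted from the reactant at its lowest located minimum; which barrier is the lower is said only for gaps over 1.0 kcal/mol; all barriers here are electronic energies in the gas phase; one set of geometries, from B3LYP-D3(BJ)/def2-SVP, serves both levels.

At M06-2X/def2-TZVP the calculation gives 2.5 kcal/mol for the propanoyl member and 8.8 kcal/mol for the methyl member; the propanoyl member's is the lower by 6.3 kcal/mol.

At ωB97M-V/def2-TZVP one finds a barrier of 2.0 kcal/mol for the propanoyl member and of 7.5 kcal/mol for the methyl member, a gap of 5.5 kcal/mol with the propanoyl member as the lower.

Set against M06-2X/def2-TZVP, ωB97M-V/def2-TZVP moves the propanoyl member's barrier by -0.5 kcal/mol and the methyl member's by -1.3 kcal/mol; taken as the methyl member's barrier less the propanoyl member's, the gap is +6.3 kcal/mol at M06-2X/def2-TZVP and +5.5 kcal/mol at ωB97M-V/def2-TZVP, a move of 0.8 kcal/mol.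

Among 72 counted pairs that 62 reactions of the class form, barriers move by 1.3 kcal/mol in the median, gaps by 0.4 kcal/mol, each taken without its sign; in eight of ten pairs the gap moves by 0.7 kcal/mol at most; 51 of the pairs have a gap that is called at M06-2X/def2-TZVP: at ωB97M-V/def2-TZVP the order is kept in 50 of these, turned round in none and too close to call in 1; the count takes in this pair too.

With a further pair of the class in view, the gap at ωB97M-V/def2-TZVP is usually found within 0.7 kcal/mol of the gap at M06-2X/def2-TZVP; against a gap's 0.4 kcal/mol, a barrier's own median move is 1.3 kcal/mol: twice as much or more; these numbers leave aside how near either level comes to the truth.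

For this pair the gap's move is 0.8 kcal/mol: beyond the 0.7 kcal/mol that covers eight cases of ten; the propanoyl member has the lower barrier at M06-2X/def2-TZVP and at ωB97M-V/def2-TZVP alike: the order holds.

How often such an estimate holds was counted on some computed cases of the class; for further cases it may hold less often.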